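`C[Si](C)(C)C[C:6]1=[CH:5][C@H:8]2[N:11]=[N:7][C@:10]1(C)[N:4]=[N:2]2`

Let us start with what stands around the reacting atoms. C10 is a bridgehead carbon carrying a methyl group, and its neighbour C6 carries the trimethylsilylmethyl group. C6 is double-bonded to C5, which carries a hydrogen. C8, the other bridgehead, carries a hydrogen too. Two bridges of two nitrogens each join C10 and C8: one runs through N7 and N11, the other through N4 and N2, and each bridge is drawn with a nitrogen-nitrogen double bond.

We write the step on the board: `C[Si](C)(C)C[C:6]1=[CH:5][C@H:8]2[N:11]=[N:7][C@:10]1(C)[N:4]=[N:2]2>>C[Si](C)(C)C[c:6]1[c:10](C)[n:7][n:11][cH:8][cH:5]1.[N:2]#[N:4]`. Reading across, C10-N4 and N2-C8 break, N2 and N4 leave as dinitrogen, and the bridge of N7 and N11 stays in the ring.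

The step drawn here, read from left to right, is a retro-Diels-Alder loss of dinitrogen from the bicyclic adduct of an azine and an alkyne.

What would we say with only these drawings in front of us? A blind forecaster tried just that. The forecaster reasoned that dinitrogen leaves as the most stable small molecule available and that the remaining ring gains aromatic stabilisation. Both forces should point the same way in the reaction energy. The forecaster pictured a concerted and roughly synchronous transition state with both carbon-nitrogen bonds stretching together. The developing stabilisation should be felt early on that path. The methyl group and the trimethylsilylmethyl group should help as weak electron donors.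

Now we put a number on the climb, and for that we need a convention: barriers are counted from the reactant at its lowest located minimum; unless something else is named they are given in electronic energy, in the gas phase, at ωB97M-V/def2-TZVP//B3LYP-D3(BJ)/def2-SVP. For this saddle point the calculation gives a barrier of 3.4 kcal/mol in electronic energy above the reactant at its lowest located minimum at ωB97M-V/def2-TZVP//B3LYP-D3(BJ)/def2-SVP in the gas phase. The blind forecast of 13.0 kcal/mol for the barrier in electronic energy above the reactant at its lowest located minimum at ωB97M-V/def2-TZVP//B3LYP-D3(BJ)/def2-SVP in the gas phase was 9.6 kcal/mol too high.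

Where do we count from? Move the zero, and the same saddle point stands at a barrier of 1.9 kcal/mol in electronic energy above the minimum at the reactant end of the path at ωB97M-V/def2-TZVP//B3LYP-D3(BJ)/def2-SVP in the gas phase.

Next we keep the structures and turn to the level of theory. On the geometries optimised at B3LYP-D3(BJ)/def2-SVP, the saddle point's and those of the minima on both sides, the barrier in electronic energy above the reactant at its lowest located minimum in the gas phase comes to 2.7 kcal/mol at B3LYP-D3(BJ)/def2-SVP, 3.0 kcal/mol at M06-2X/def2-TZVP, 3.9 kcal/mol at PBE0-D3(BJ)/def2-SVP, 3.6 kcal/mol at ωB97X-D/6-311+G(d,p) and 3.4 kcal/mol at ωB97M-V/def2-TZVP. Now we take the shifts one at a time. Going from B3LYP-D3(BJ)/def2-SVP to M06-2X/def2-TZVP//B3LYP-D3(BJ)/def2-SVP, in electronic energy in the gas phase, moves the barrier, counted from the reactant at its lowest located minimum, by 0.3 kcal/mol, which counts as about the same. Next, going from B3LYP-D3(BJ)/def2-SVP to ωB97X-D/6-311+G(d,p)//B3LYP-D3(BJ)/def2-SVP, in electronic energy in the gas phase, moves the barrier, counted from the reactant at its lowest located minimum, by 0.9 kcal/mol, which counts as about the same. And going from B3LYP-D3(BJ)/def2-SVP to PBE0-D3(BJ)/def2-SVP//B3LYP-D3(BJ)/def2-SVP, in electronic energy in the gas phase, raises the barrier, counted from the reactant at its lowest located minimum, by 1.2 kcal/mol.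

So where does the step lead? The path ends with a -65.3 kcal/mol reaction energy in electronic energy between the minima at the two ends of the path at ωB97M-V/def2-TZVP//B3LYP-D3(BJ)/def2-SVP in the gas phase. The calculation also holds a -64.0 kcal/mol reaction energy in electronic energy between the minima at the two ends of the path at B3LYP-D3(BJ)/def2-SVP in the gas phase. Our last line on the board is a -61.8 kcal/mol reaction energy in electronic energy between the separate, relaxed molecules of the two sides at ωB97M-V/def2-TZVP//B3LYP-D3(BJ)/def2-SVP in the gas phase. The blind forecast of -65.0 kcal/mol for the reaction energy in electronic energy between the separate, relaxed molecules of the two sides at ωB97M-V/def2-TZVP//B3LYP-D3(BJ)/def2-SVP in the gas phase was 3.2 kcal/mol too low.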